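What the structures show as drawn is connectivity, and the groups at the reacting atoms can be read from it directly: `CC(C)(C)O[C:10]1=[C:6](C)[C:8](=[O:1])[C:3](=[O:9])[O:4]1>>CC(C)(C)O[C:10]([C:6](C)=[C:8]=[O:1])=[O:4].[C-:3]#[O+:9]`. In the reactant, `C[C:6]1=[C:10](OC(C)(C)C)[O:4][C:3](=[O:9])[C:8]1=[O:1]`, a tert-butoxy group sits on C10 and a methyl group sits on C6. The ring is five-membered, with the atoms C10, C6, C8, C3 and O4 in that sequence, and C10 and C6 are joined by its one carbon-carbon double bond. C8 carries the carbonyl oxygen O1, and C3 carries the carbonyl oxygen O9. O4 links C3 to C10. C3 has three neighbours, O4, C8 and O9, and it bears no further group. C8 is bonded to C6, the methyl-bearing carbon, and O4 is bonded to C10, the carbon with the tert-butoxy group.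

As drawn, from left to right, this step is a loss of carbon monoxide from a furan-2,3-dione to an alpha-oxoketene.

Two bonds break, O4-C3 and C3-C8, both of them ring bonds and both of them at C3. These two breaks open the ring and release C3 with its oxygen O9 as `[C-:3]#[O+:9]`, and in that product C3-O9 rises to a triple bond. As drawn, no bond forms between atoms that were apart in the reactant; the remaining changes are changes of order among atoms already bonded. The four atoms O4, C10, C6 and C8 stay connected as an open chain in `C[C:6](=[C:8]=[O:1])[C:10](=[O:4])OC(C)(C)C`. O4-C10 rises to a double bond, and C10, still bearing the tert-butoxy group, becomes the carbon of an ester group. C6-C10 drops to a single bond. C8-C6 rises to a double bond, and C6 keeps its methyl group. O1 stays on C8, drawn with a double bond on both sides of the arrow. The drawn ends name the bonds that change; how far the two breaking bonds have come at the saddle point is a question for the calculation.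

How far a bond has come means the share that it has made of its change in Wiberg bond order between the path's two ends; energies are electronic, at B3LYP-D3(BJ)/def2-SVP, in the gas phase, counted from the minimum at the reactant end of the path. 21.4 kcal/mol is the barrier, +10.1 kcal/mol the reaction energy. The saddle point in numbers: O4-C3 2.10 Å (bond order 0.22) and C3-C8 2.03 Å (bond order 0.39). 66%: so far, on the mean, the two breaking bonds have come at the saddle point; over 158 steps of the class, computed alike, the median is 69%, and the middle eight tenths run from 65% to 74%: this step lies at the lower edge of that span, within a point of its end. Cut in two at their median reaction energy, +18.8 kcal/mol, these steps part so: the less uphill half has its saddle points at a median of 67%, the other half at 72%: in this class the bonds have come less far at the saddle points of the less uphill steps; this step is of the less uphill half. Beside two other classes computed alike, from the most downhill on, each with its median reaction energy and the median of how far the bonds have come at its saddle points: 120 steps of the kind a 1,3-dipolar cycloaddition of an azomethine imine to an alkene: -37.5 kcal/mol, 31%; 165 steps of the kind a hetero-Diels-Alder reaction of a heterodiene with an alkene: -29.0 kcal/mol, 35%; this step's own class, 158 steps: +18.8 kcal/mol, 69%. In 78 of every 100 steps of this step's class the bond that stands in O4-C3's place is further along at the saddle point than the one in C3-C8's, in 0 the other way round; in 22 the two are level or no call can be made; in this step O4-C3 is the further along. In this step's class the bonds have come within 5 points of the class's median in eight of ten or more of the steps: so much to allow for on a next step of the class; less far the less uphill that next step is.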